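A: The bonds to make and break in `C[C:9]1=[C:3](c2ccc([N+](=O)[O-])cc2)[CH2:8]C[CH2:4]1>>C[C:9]1=[CH:4]C[CH:8]=[C:3]1c1ccc([N+](=O)[O-])cc1.[H][H]` are these: H8-H4 forms, H8-C8 breaks and C4-H4 breaks. The step drawn here, read from left to right, is a loss of dihydrogen from a five-membered ring (a 1,4-elimination across the ring).

B: What do the drawn structures put around those two hydrogens?

A: H8 stands on C8 and H4 on C4. C8 is bonded to C3, which bears the nitrophenyl group, and C4 is bonded to C9, which bears the methyl group. C3 and C9 share the double bond of the reactant ring. One methylene carbon links C8 and C4 on the other side of the ring.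

B: And the double bonds, once both hydrogens have gone?

A: C3-C9 drops to a single bond. C8-C3 rises to a double bond, and C9-C4 rises to a double bond as well. The product ring carries two double bonds.

B: That is the drawing. What remains open?

A: How high does the saddle point of this step lie? How far does that number move between levels on the same geometries? And where does the step end in energy?

B: Take the height, then, and fix the terms.

A: Unless something else is named, an energy here is an electronic energy at ωB97M-V/def2-TZVP on geometries from B3LYP-D3(BJ)/def2-SVP in the gas phase and a barrier is counted from the reactant at its lowest located minimum. The calculation gives this step a barrier of 64.7 kcal/mol above the reactant at its lowest located minimum, in electronic energy at ωB97M-V/def2-TZVP//B3LYP-D3(BJ)/def2-SVP in the gas phase.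

B: Same geometries, other levels?

A: On the geometries optimised at B3LYP-D3(BJ)/def2-SVP, the saddle point's and those of the minima on both sides, the barrier in electronic energy above the reactant at its lowest located minimum in the gas phase comes to 61.1 kcal/mol at B3LYP-D3(BJ)/def2-SVP, 67.8 kcal/mol at M06-2X/6-31G(d), 66.7 kcal/mol at ωB97X-D/def2-SVP and 64.7 kcal/mol at ωB97M-V/def2-TZVP.

B: Counted against the geometries' own level, what is the shift for the second of those?

A: In electronic energy in the gas phase, the change from B3LYP-D3(BJ)/def2-SVP to M06-2X/6-31G(d)//B3LYP-D3(BJ)/def2-SVP raises the barrier, counted from the reactant at its lowest located minimum, by 6.7 kcal/mol.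

B: And for the third?

A: In electronic energy in the gas phase, the change from B3LYP-D3(BJ)/def2-SVP to ωB97X-D/def2-SVP//B3LYP-D3(BJ)/def2-SVP raises the barrier, counted from the reactant at its lowest located minimum, by 5.6 kcal/mol.

B: Where does the step lead?

A: The step shows a reaction energy of 32.2 kcal/mol between the minima at the two ends of the path, in electronic energy at ωB97M-V/def2-TZVP//B3LYP-D3(BJ)/def2-SVP in the gas phase. It also has a reaction energy of 32.5 kcal/mol between the minima at the two ends of the path, in electronic energy at B3LYP-D3(BJ)/def2-SVP in the gas phase.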